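A: Start with the lactone `CO[C:7]1=[CH:8][C@H:2](C)[C:5](=O)[O:9][CH2:1]1`, a six-membered ring. C7 carries the methoxy group and is double-bonded to C8. C8 is bonded to C2, a stereocentre that carries the methyl group. C2 is bonded to C5, the carbonyl carbon of the ester group. C5 is bonded to the ring oxygen O9, and O9 to the methylene carbon C1, which links back to C7.

B: And the reaction as drawn?

A: It is `CO[C:7]1=[CH:8][C@H:2](C)[C:5](=O)[O:9][CH2:1]1>>CO[C:7](/[CH:8]=[CH:2]\C)=[CH2:1].O=[C:5]=[O:9]`.

B: One molecule goes to two. What leaves?

A: Carbon dioxide, `O=[C:5]=[O:9]`, made of C5, O9 and the carbonyl oxygen. What stays is the open chain `C=C(/C=C\C)OC`, a diene.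

B: Which bonds have to go for that?

A: C2-C5 breaks and C1-O9 breaks. Those two ring bonds flank the C5 and O9 pair, so cutting both lifts that pair out of the ring. Two bonds break, and no new pair of atoms is joined.

B: Then the remaining four ring atoms have to be rewritten as a diene.

A: Yes. C2-C8 rises to a double bond and C7-C1 rises to a double bond, while C8-C7 drops to a single bond. The methylene carbon C1 becomes one end of the diene, and C2, with its methyl group, becomes the other end. C2 is a stereocentre in the lactone and an alkene carbon in the diene.

B: And the leaving fragment?

A: O9-C5 rises to a double bond, so C5 carries two double bonds to oxygen.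

B: What about the methoxy group?

A: It stays on C7, now an inner carbon of the diene. Its bond to C7 appears in neither list of changes.

B: How high is the barrier to all this?

A: No structure was relaxed in a solvent: each number there rests on single points at the gas-phase geometries and is set against the gas phase; energies are electronic, at B3LYP-D3(BJ)/def2-SVP, the barrier counted from the minimum at the reactant end of the path; 0.5 kcal/mol or less counts as about the same.

B: For the loss of carbon dioxide from this ring, the calculation gives a barrier of 44.2 kcal/mol in the gas phase.

A: Acetonitrile lowers the barrier by 2.7 kcal/mol in the conductor-like model and lowers it by 2.1 kcal/mol in SMD.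

B: Toluene lowers the barrier by 1.4 kcal/mol in the conductor-like model and lowers it by 1.0 kcal/mol in SMD.

A: Acetonitrile leaves the barrier 1.3 kcal/mol below where toluene leaves it, both in the conductor-like model.

B: Charges are IAO charges.

A: The labelled atoms are the ring atoms as drawn, with C1 the methylene carbon, C2 the methyl-bearing carbon, C5 the carbonyl carbon, O9 the ring oxygen, C7 the methoxy-bearing carbon and C8 its alkene partner; C2-C5 and C1-O9 break, C2-C8, C7-C1 and O9-C5 rise to double bonds, and C8-C7 drops to a single bond.

B: Signs aside, the labelled atoms bear about as much charge at the transition state as at the reactant end of the path.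

A: Of every 100 steps computed alike whose labelled atoms bear about as much charge, signs aside, at the transition state, acetonitrile in the conductor-like model lowers the barrier in 51, leaves it about the same in 33 and raises it in 16: this step is one of the 51 with the lower barrier; in SMD acetonitrile lowers this step's barrier.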